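`C[C:5](=[O:3])[C:7](c1ccccn1)=[C:8]=[O:9].C[C:10](C(F)(F)F)=[O:6]>>C[C:5]1=[C:7](c2ccccn2)[C:8](=[O:9])[O:6][C@:10](C)(C(F)(F)F)[O:3]1`

`C[C:5](=[O:3])[C:7](C(F)(F)F)=[C:8]=[O:9].C[C:10](C(F)(F)F)=[O:6]>>C[C:5]1=[C:7](C(F)(F)F)[C:8](=[O:9])[O:6][C@:10](C)(C(F)(F)F)[O:3]1`

Taken from left to right as drawn, the one reaction is a [4+2] cycloaddition of an alpha-oxoketene with a carbonyl compound to a 1,3-dioxin-4-one and so is the other.

The one change between the two drawings is the group on C7: a 2-pyridyl ring in the 2-pyridyl member, a trifluoromethyl group in the trifluoromethyl member. Two molecules stand on the left-hand side of each reaction. The first is the alpha-oxoketene, in which C7 is joined to the ketone carbon C5 and by a double bond to the ketene carbon C8. C5 carries a methyl group and the carbonyl oxygen O3, and C8 carries O9. The second is a ketone, the same for both members. Its carbonyl carbon C10 carries the oxygen O6, a methyl group and a trifluoromethyl group of its own, which is no part of the change between members.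

The right-hand side is one molecule with a six-membered ring. Its ring atoms run O3, C5, C7, C8, O6, C10 and back to O3, and O9 stays outside the ring on C8. Two new bonds close the ring, O3-C10 and C8-O6, and no link between two atoms is gone altogether. O3-C5 drops to a single bond, C10-O6 drops to a single bond and C7-C8 drops to a single bond, while C5-C7 rises to a double bond.

The changed group sits directly on C7 on both sides, an atom whose bonds to C5 and C8 change. C7 is the neighbour of C8, one end of the new bond C8-O6.

Lower means more negative or less positive, and a lower member is named only where the two differ by more than 1.0 kcal/mol; for both members the reaction energy is taken between the separate, relaxed molecules of the two sides, right-hand side less left-hand side; the reaction energies compared come from the single level B3LYP-D3(BJ)/def2-SVP, for the gas phase; reactants and products keep the structures optimised at B3LYP-D3(BJ)/def2-SVP, where their harmonic frequencies are computed as well; each free energy is that of ideal gases at 1 atm and 298.15 K; two molecules end as one in both reactions: translation and rotation are given up for vibration, a loss of entropy that the free energy counts and the electronic energy does not.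

In electronic energy the reaction energy of the 2-pyridyl member is -30.8 kcal/mol and that of the trifluoromethyl member -31.5 kcal/mol: a difference of 0.7 kcal/mol, too close to call.

The 2-pyridyl member has a reaction energy of -11.0 kcal/mol in free energy, the trifluoromethyl member one of -12.4 kcal/mol: a difference of 1.4 kcal/mol, and the trifluoromethyl member lies lower.

The difference, the trifluoromethyl member's reaction energy less the 2-pyridyl member's, is itself a reaction energy: that of a formal exchange, the trifluoromethyl member's reaction run forwards and the 2-pyridyl member's run backwards.

From electronic energy to free energy, +19.8 kcal/mol is the shift of the 2-pyridyl member's reaction energy and +19.1 kcal/mol that of the trifluoromethyl member's; the difference reads -0.7 kcal/mol in electronic energy and -1.4 kcal/mol in free energy and so changes by 0.7 kcal/mol.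

From 468 reactions of this class 824 pairs were formed and counted: 0.4 kcal/mol is the median size of a difference's change, 19.7 kcal/mol that of a reaction energy's shift; in eight pairs out of ten the change is 0.8 kcal/mol or less; for the 551 pairs that can be ranked in electronic energy, the ranking in free energy is the same in 498, reversed in 3 and too close to call in 50; this pair was itself counted.

Given a further pair from this class, carry the difference in electronic energy over unchanged; eight times out of ten the difference in free energy lies within 0.8 kcal/mol of that; the lower member stays the lower in 498 of 551 pairs that can be ranked; the 0.4 kcal/mol of a difference compares with 19.7 kcal/mol for a reaction energy on its own: at least double; whether the harmonic treatment is right in itself, these counts do not say.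

The rule, applied to this pair, misses by 0.7 kcal/mol, within the 0.8 kcal/mol allowed; the call is too close in electronic energy; in free energy the lower reaction energy belongs to the trifluoromethyl member.

How often such an estimate holds was counted on some computed cases of the class; for further cases it may hold less often.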